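The structures in `O=c1o[cH:4][cH:2][cH:3][cH:7]1.C[C:9](c1ccc(F)cc1)=[CH2:6]>>C[C@@:9]1(c2ccc(F)cc2)[C@H:7]2C(=O)O[C@H:4]([CH:2]=[CH:3]2)[CH2:6]1` put the ring oxygen on C4 and the lactone carbonyl carbon on C7, a methyl group and a para-fluorophenyl group on C9, and two hydrogens on C6. The step drawn here, read from left to right, is a Diels-Alder reaction of a 2-pyrone with an alkene. The pyrone `O=c1[cH:7][cH:3][cH:2][cH:4]o1` is a six-membered ring of five carbons and one oxygen, with an exocyclic carbonyl group on the carbon between that oxygen and C7. Its four remaining ring carbons form the chain C4, C2, C3, C7, and each carries one hydrogen. C4 and C7 are the ends of this chain. The alkene `[CH2:6]=[C:9](C)c1ccc(F)cc1` has its double bond between C9 and C6: C9 is the end with two substituents, and C6 is the methylene end. C9 meets the pyrone at C7, and C6 meets it at C4. C7-C9 forms as a new bond, and C4-C6 forms as a new bond. In the same step, C9-C6 drops to a single bond, C7-C3 drops to a single bond, and C2-C4 drops to a single bond, and C3-C2 rises to a double bond. No bond breaks in this step. The product has a new six-membered carbocycle through C4, C2, C3, C7, C9 and C6, spanned by a lactone bridge of the carbonyl carbon and the ring oxygen. C4 now bears the ring oxygen, C2, C6 and one hydrogen; C7 bears the carbonyl carbon, C3, C9 and one hydrogen. C9 is now a quaternary carbon with its methyl group, its fluorophenyl group, C7 and C6. The drawn product has defined stereocentres at C4, C7 and C9. Counted from the separated molecules: electronic energies, gas phase, geometries from B3LYP-D3(BJ)/def2-SVP throughout. This step's barrier reads 13.6 kcal/mol at B3LYP-D3(BJ)/def2-SVP and 20.0 kcal/mol at ωB97M-V/def2-TZVP, a move by +6.4 kcal/mol. Of its class 31 steps are computed alike: for them that move has a median of +4.8 kcal/mol, and eight of ten lie between +3.9 kcal/mol and +6.6 kcal/mol: this step lies inside that span. What to allow for on a next step of this class computed alike: 1.8 kcal/mol around the barrier at B3LYP-D3(BJ)/def2-SVP with the class's median added, as in eight of ten or more of these steps. For this step the sum is 18.4 kcal/mol and the barrier at ωB97M-V/def2-TZVP 20.0 kcal/mol: 1.6 kcal/mol apart, within the allowance.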